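How high is the barrier for `O=C1/C(=C(/C=C/C[C@@H:9]([O:6][C:3](=[O:8])C)[CH3:1])N)C(=O)NC1=C(C)C>>[OH:8][C:3](=[O:6])C.C(/C=C/C[CH:9]=[CH2:1])(=C1\C(C(=C(C)C)NC1=O)=O)N`, and where does H1 sit at the saddle point?

On seeing these structures, the forecaster thought of a concerted thermal step. It pictured the carbonyl oxygen O8 reaching back to take H1 from the methyl carbon C1, with the O6-C9 bond breaking in the same transition state. It expected that transition state to be asynchronous, with the carbon-oxygen bond at C9 running ahead of the proton transfer. The forecaster reasoned that C9 would carry partial positive charge and that the departing acetate would carry partial negative charge. The forecaster expected a secondary C9 to stabilise this charge better than a primary centre would, and that should lower the barrier somewhat. The forecaster reasoned that C1-H1 would get no acidifying help, since the hydrogen would come from an unactivated methyl group. The forecaster judged that the far portion of the molecule, beyond a methylene spacer, would exert only a weak inductive effect. The forecaster inferred its barrier from the high temperatures that such a step should need, and it reasoned that an electronic barrier should stand above the enthalpic value. For the geometry, the forecaster pictured H1 in flight between C1 and O8. It reasoned that the acetate oxygen would be quite basic once the leaving group had largely departed, and that the transfer would be advanced.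

The drawing shows a loss of acetic acid from an acetate.

Now read the drawing itself. The reactant has the acetate on C9 through O6, C1 is the methyl carbon on C9, and H1 is one of its hydrogens. C3 is the acetate carbon, with a double bond to O8 and a single bond to O6. In the products, O8 carries the former H1, C3-O8 becomes single, and C3-O6 becomes a double bond. C9-C1 turns into a double bond as well, and O6-C9 is lost. The rest of the molecule is drawn the same on both sides.

Energies and structures were produced by OrbMol v2, a neural network potential. The potential was fitted to ωB97M-V/def2-TZVPD. A small network trained on related steps at the potential's target DFT level corrected each electronic energy. Gas-phase electronic energy is meant, counted from the minimum at the start of the path.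

So, your first question. The calculation arrives at a barrier that comes to 45.3 kcal/mol, and the blind forecast of 47.0 kcal/mol for the barrier proved 1.7 kcal/mol too high. For the step as a whole, the computed figure is a reaction energy of 13.0 kcal/mol between the two end minima, the products staying together as one complex. The barrier belongs to a single starting conformer.

Now the geometry, beginning with the bond from C9 to the acetate. The reactant has O6-C9 measuring 1.46 Å at the reactant end of the path, and the saddle point has O6-C9 at 2.13 Å at the saddle point. The Wiberg bond orders come from GFN2-xTB. The same bond comes with O6-C9 with a bond order of 0.24 in the transition state. The acetate carbon shows C3-O8 with a bond order of 1.36 beside C3-O6 with a bond order of 1.53. The two carbons of the new alkene have C9-C1 with a bond order of 1.42. The two bonds to H1 appear as C1-H1 with a bond order of 0.49 and O8-H1 with a bond order of 0.32.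

That brings us to your second question, the place of H1. The reactant has C1-H1 at 1.08 Å at the reactant end. The optimised transition state has a C1-H1 length of 1.29 Å at the transition state, and the guess of 1.33 Å for C1-H1 proved 0.04 Å too long. On the oxygen side, the product has O8-H1 at 0.98 Å at the path's end. The transition state shows an O8-H1 length of 1.36 Å in the transition structure, and the forecast of 1.27 Å for O8-H1 was 0.09 Å too short. Zero-point energy is missing from the electronic energies, and a hydrogen moves in this step.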